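`Fc1ccc([C:4]#[N+:8][CH2-:2])cc1.FC(F)(F)[C:5]#[CH:9]`

Let us start with the bonds. C4-C9 forms and C2-C5 forms; those are the two new bonds we have to draw. We write the whole change as `Fc1ccc([C:4]#[N+:8][CH2-:2])cc1.FC(F)(F)[C:5]#[CH:9]>>Fc1ccc([C:4]2=[N:8][CH2:2][C:5](C(F)(F)F)=[CH:9]2)cc1` and keep the labels on the board.

On the left we have `Fc1ccc([C:4]#[N+:8][CH2-:2])cc1`. C4 carries the fluorophenyl ring and is triply bonded, as drawn, to N8, which holds the formal positive charge. N8 is joined in turn to C2, the methylene end with the formal negative charge. The other molecule is `FC(F)(F)[C:5]#[CH:9]`. C5 bears the trifluoromethyl group, and C9 is the terminal carbon with its one hydrogen. In the product `Fc1ccc([C:4]2=[N:8][CH2:2][C:5](C(F)(F)F)=[CH:9]2)cc1` the atoms C4, N8, C2, C5 and C9 sit in a five-membered ring. The triple bonds C9-C5 and C4-N8 each drop to a double bond in the drawing.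

Now the questions we put on the board. Where on the path does the transition state lie? How high is it? Do the two new bonds change in one go or in separate phases? And how do the two carbon-carbon distances stand at each place where we stop?

Two conventions, and then we walk. For the bonds, bond orders are Wiberg bond orders in the IAO basis and charges are IAO charges. For the energies, what follows is electronic energy at B3LYP-D3(BJ)/def2-SVP in the gas phase wherever nothing else is named, with each barrier counted from the complex of the two partners.

We begin at the reactant end and look at the two gaps between the molecules, from C4 to C9 and from C2 to C5. In the calculation, at 3% of the stretch of the path in which the bonds change the electronic energy at B3LYP-D3(BJ)/def2-SVP in the gas phase is 3.0 kcal/mol above the complex of the two partners, with C4-C9 at 2.71 Å (bond order 0.08), C2-C5 at 2.90 Å (0.06).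

Next we ask for the top of the profile. We find that the transition state comes at 27% of the stretch of the path in which the bonds change. Its geometry is the thing to look at now: at 27% of the stretch of the path in which the bonds change the electronic energy at B3LYP-D3(BJ)/def2-SVP in the gas phase is 4.3 kcal/mol above the complex of the two partners, with C4-C9 at 2.51 Å (bond order 0.19), C2-C5 at 2.56 Å (0.16). As for the character of this saddle point, judged by how far the bond changes have come, the transition state is early. Comparing the two new bonds there, C4-C9 and C2-C5 are about equally far along at the transition state.

How high is the top, then? For the path itself we write down a 4.3 kcal/mol barrier in electronic energy above the complex of the two partners at B3LYP-D3(BJ)/def2-SVP in the gas phase. On the same geometries, the second method returns a 6.0 kcal/mol barrier in electronic energy above the complex of the two partners at ωB97M-V/def2-TZVP//B3LYP-D3(BJ)/def2-SVP in the gas phase.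

Beyond the top we want the shape of the whole change. The computed bond orders say that along the path the bonds change in one stage. We can mark the midpoint of each new bond on the board: C4-C9 is half changed at 56% of the stretch of the path in which the bonds change, and C2-C5 is half changed at 53% of that stretch.

One stop remains, on the product side. We look again at the same two distances and at the energy, now with the ring closing around N8. The computed path shows that at 75% of the stretch of the path in which the bonds change the electronic energy at B3LYP-D3(BJ)/def2-SVP in the gas phase is 34.4 kcal/mol below the complex of the two partners, with C4-C9 at 2.03 Å (bond order 0.78), C2-C5 at 1.74 Å (0.85).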